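`N#CC[C@@H:3]1[CH2:11][C@H:6]2[CH:2]=[CH:5][C@@H:9]1[CH:10]=[CH:7]2>>N#CC[CH:3]=[CH2:11].[cH:6]1[cH:2][cH:5][cH:9][cH:10][cH:7]1`

`Brc1ccc([C@@H:3]2[CH2:11][C@H:6]3[CH:2]=[CH:5][C@@H:9]2[CH:10]=[CH:7]3)cc1>>Brc1ccc([CH:3]=[CH2:11])cc1.[cH:6]1[cH:2][cH:5][cH:9][cH:10][cH:7]1`

The two reactions drawn here belong to one class: read from left to right, each is a retro-Diels-Alder loss of an alkene from a bicyclooctadiene to an arene.

The cyanomethyl member and the 4-bromophenyl member start from the same bicyclic carbon frame. Two bridgehead carbons, C6 and C9, are joined by three bridges: the alkene bridge C2-C5, the alkene bridge C10-C7 and the saturated bridge C3-C11. C2, C7 and C11 are attached to C6, while C5, C10 and C3 are attached to C9. In both reactions two bonds break, C6-C11 and C9-C3, and the saturated bridge leaves the frame. No bond forms between atoms that were separate in the reactant. C3-C11 rises to a double bond. The six remaining frame atoms, C6, C2, C5, C9, C10 and C7, make up the ring of benzene. The one group that changes sits directly on C3, an atom of the breaking bond C9-C3 and one end of the new double bond. C11 is a ring methylene in both reactants. In the cyanomethyl member, C3 carries a methylene that bears a cyano group. In the 4-bromophenyl member, C3 carries a benzene ring directly, with a bromine atom para to that attachment. Beside benzene, each member gives an alkene with its own group on C3 and a terminal methylene at C11.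

For either member a barrier is the height above the reactant at its lowest located minimum; the kind of energy and the medium stay the same throughout: electronic energy, in the gas phase; both levels use one set of geometries, optimised at B3LYP-D3(BJ)/def2-SVP; a gap is called only where it is larger than 1.0 kcal/mol. At B3LYP/def2-SVP one finds a barrier of 29.9 kcal/mol for the cyanomethyl member and of 24.4 kcal/mol for the 4-bromophenyl member; between the two lies a gap of 5.5 kcal/mol, the 4-bromophenyl member being the lower. The cyanomethyl member's barrier stands at 28.6 kcal/mol and the 4-bromophenyl member's at 23.3 kcal/mol at B3LYP-D3(BJ)/def2-SVP; the 4-bromophenyl member's is the lower by 5.3 kcal/mol. The barriers move by -1.3 kcal/mol for the cyanomethyl member and by -1.1 kcal/mol for the 4-bromophenyl member between B3LYP/def2-SVP and B3LYP-D3(BJ)/def2-SVP; with its sign, as the 4-bromophenyl member's barrier less the cyanomethyl member's, the gap reads -5.5 kcal/mol and then -5.3 kcal/mol: a move of 0.2 kcal/mol. For the 130 pairs counted in this class, which 110 reactions make up, the median size of a barrier's move is 1.1 kcal/mol, that of a gap's move 0.1 kcal/mol; 0.3 kcal/mol or less is the move of eight gaps in ten; where the gap is called at B3LYP/def2-SVP, in 63 pairs, the order holds at B3LYP-D3(BJ)/def2-SVP in 61, turns in none and is too close to call in 2; this pair is among those counted. When a further pair of the class is taken up, the estimate of the gap at B3LYP-D3(BJ)/def2-SVP is the gap at B3LYP/def2-SVP, to within 0.3 kcal/mol in eight cases of ten; a barrier by itself moves by 1.1 kcal/mol in the median, at least twice as far as a gap (0.1 kcal/mol); these numbers leave aside how near either level comes to the truth. Worked on this pair: a move of 0.2 kcal/mol, within the allowance of 0.3 kcal/mol; the 4-bromophenyl member has the lower barrier at B3LYP/def2-SVP and at B3LYP-D3(BJ)/def2-SVP alike: the order holds.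

How often such an estimate holds was counted on some computed cases of the class; for further cases it may hold less often.

On the same geometries the more reliable ωB97M-V/def2-TZVP gives barriers of 35.6 kcal/mol for the cyanomethyl member and 31.7 kcal/mol for the 4-bromophenyl member.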